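On the left of `CC/[N:1]=[CH:3]/[CH:9]=[CH:8]\[O:5][Si:7](C)(C)C>>CC[N:1](/[CH:3]=[CH:9]\[CH:8]=[O:5])[Si:7](C)(C)C`, a trimethylsilyl group sits on O5 and an ethyl group sits on N1. N1 is double-bonded to C3, O5 is bonded to C8, and C9 links C3 and C8. On the right, the silyl group stands on N1 and O5 is a carbonyl oxygen. The N1-Si7 bond forms and the O5-Si7 bond breaks. C3-C9 and C8-O5 each rise to a double bond, while N1-C3 and C9-C8 each drop to a single bond.

As drawn, from left to right, this step is a 1,5-shift of a silyl group from oxygen to nitrogen.

The forecaster pictured silicon bridging O5 and N1 in a five-coordinate arrangement. It reasoned that silicon would tolerate that arrangement well. The forecaster thought the lone pair on N1 would be well directed toward silicon. It also reasoned that the chain would have to fold to bring N1 and O5 to the same side. The lowest minimum was expected to be the extended one, and that conformational cost would sit inside the barrier.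

For the overall energy, the forecaster reasoned that the silicon-oxygen bond lost would be stronger than the silicon-nitrogen bond gained. It expected compensation from the new carbonyl group and from the nitrogen lone pair delocalising into the aldehyde. The conjugation already present in the reactant would count against that gain. It judged that the step would be uphill on balance.

Energies are given in electronic energy at ωB97M-V/def2-TZVP//B3LYP-D3(BJ)/def2-SVP in the gas phase, unless something else is named, and a barrier is counted from the reactant at its lowest located minimum.

The calculation finds a barrier in electronic energy above the reactant at its lowest located minimum at ωB97M-V/def2-TZVP//B3LYP-D3(BJ)/def2-SVP in the gas phase that comes to 12.3 kcal/mol. On the height of the climb, the blind forecast of 25.0 kcal/mol for the barrier in electronic energy above the reactant at its lowest located minimum at ωB97M-V/def2-TZVP//B3LYP-D3(BJ)/def2-SVP in the gas phase lies 12.7 kcal/mol over the calculated value.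

That is the bare electronic figure, and a bench chemist will want to know what the other kinds of energy do to it. Zero-point energy is the vibrational energy that a molecule keeps even in its lowest state. With that term included, the climb is a barrier in electronic energy with zero-point energy above the reactant at its lowest located minimum at ωB97M-V/def2-TZVP//B3LYP-D3(BJ)/def2-SVP in the gas phase that comes to 13.6 kcal/mol. Next comes enthalpy: going from electronic energy to enthalpy at B3LYP-D3(BJ)/def2-SVP in the gas phase moves the barrier, counted from the reactant at its lowest located minimum, by 0.0 kcal/mol, which counts as about the same. The harmonic treatment then brings a barrier in free energy (harmonic, 1 atm) above the reactant at its lowest located minimum at ωB97M-V/def2-TZVP//B3LYP-D3(BJ)/def2-SVP in the gas phase that comes to 18.0 kcal/mol. Treating the low modes after Grimme brings a barrier in free energy (low modes after Grimme, 1 atm) above the reactant at its lowest located minimum at ωB97M-V/def2-TZVP//B3LYP-D3(BJ)/def2-SVP in the gas phase that comes to 16.3 kcal/mol. For the other standard state, the harmonic treatment has a barrier in free energy (harmonic, 1 M) above the reactant at its lowest located minimum at ωB97M-V/def2-TZVP//B3LYP-D3(BJ)/def2-SVP in the gas phase that comes to 18.0 kcal/mol. Its low-mode counterpart is a barrier in free energy (low modes after Grimme, 1 M) above the reactant at its lowest located minimum at ωB97M-V/def2-TZVP//B3LYP-D3(BJ)/def2-SVP in the gas phase that comes to 16.3 kcal/mol.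

One more question is where the count begins. A second start gives a barrier in electronic energy above the minimum at the reactant end of the path at ωB97M-V/def2-TZVP//B3LYP-D3(BJ)/def2-SVP in the gas phase that comes to 9.9 kcal/mol.

Now for where the step leads. The cheaper level has a reaction energy of 0.1 kcal/mol in electronic energy between the minima at the two ends of the path at B3LYP-D3(BJ)/def2-SVP in the gas phase. The path ends on a reaction energy of 2.3 kcal/mol in electronic energy between the minima at the two ends of the path at ωB97M-V/def2-TZVP//B3LYP-D3(BJ)/def2-SVP in the gas phase. The two sides come to a reaction energy of 4.7 kcal/mol in electronic energy between the separate, relaxed molecules of the two sides at ωB97M-V/def2-TZVP//B3LYP-D3(BJ)/def2-SVP in the gas phase. The blind forecast of 4.0 kcal/mol for the reaction energy in electronic energy between the separate, relaxed molecules of the two sides at ωB97M-V/def2-TZVP//B3LYP-D3(BJ)/def2-SVP in the gas phase lies 0.7 kcal/mol under the calculated value and counts as a hit.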